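`CC[C@@H](C)[c:2]1[n:4][s:3][c:9](=O)[o:8]1`

Which bonds break when this ring comes apart, and what stands on each side of the arrow?

Begin with the groups at the reacting atoms: C2 carries a branched four-carbon side chain, and C9 carries an exocyclic oxygen as a carbonyl group. The step as drawn is `CC[C@@H](C)[c:2]1[n:4][s:3][c:9](=O)[o:8]1>>CC[C@@H](C)[C:2]#[N+:4][S-:3].O=[C:9]=[O:8]`. The step drawn here, read from left to right, is a loss of carbon dioxide from a 1,3,4-oxathiazol-2-one to a nitrile sulfide.

The reactant, `CC[C@@H](C)[c:2]1[n:4][s:3][c:9](=O)[o:8]1`, is a neutral five-membered ring. Its ring atoms run from C2 through N4, S3 and C9 to O8 and back to C2. The side-chain carbon bonded to C2 is a stereocentre, with a hydrogen, a methyl group and an ethyl group on it. N4 and S3 carry no substituent. On the product side stand two separate molecules. One is the nitrile sulfide `CC[C@@H](C)[C:2]#[N+:4][S-:3]`, an open chain running C2, N4, S3, with a formal positive charge on N4 and a formal negative charge on S3. The other is carbon dioxide, `O=[C:9]=[O:8]`, made up of C9, O8 and the carbonyl oxygen. Two bonds break, C2-O8 and S3-C9, and no new bond forms between atoms that were apart. C2-N4 is drawn as a triple bond in the nitrile sulfide, and C9-O8 rises to a double bond.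

One set of geometries, optimised at B3LYP-D3(BJ)/def2-SVP, serves both levels; reaction energies are differences between the separate, relaxed molecules of the two sides; all energies are electronic energies in the gas phase. This step's reaction energy is 17.1 kcal/mol at M06-2X/def2-TZVP and 21.5 kcal/mol at ωB97M-V/def2-TZVP; that is a shift of +4.4 kcal/mol. Among the 261 steps counted for this class, the median shift is +4.7 kcal/mol, with eight of ten between +4.4 kcal/mol and +5.0 kcal/mol; this step, one of those counted, lies at the lower end of that span. As to a further step of the class, the estimate of the reaction energy at ωB97M-V/def2-TZVP is the value at M06-2X/def2-TZVP plus 4.7 kcal/mol, allowing 0.3 kcal/mol, that span's farthest reach from its median; the margin tells how well the one level can stand in for the other in this class, not how accurate either is. On this step: 17.1 kcal/mol plus 4.7 kcal/mol gives 21.8 kcal/mol, against 21.5 kcal/mol at ωB97M-V/def2-TZVP, 0.3 kcal/mol away, inside the margin.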